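`O=[c:6]1[o:9][n:4][c:2](-[c:8]2ccc(Cc3ccccc3)nc2)[o:7]1`

A pyridine ring is bonded to C2 through its ring carbon C8, and a carbonyl oxygen stands on C6: `O=[c:6]1[o:9][n:4][c:2](-[c:8]2ccc(Cc3ccccc3)nc2)[o:7]1>>O=[C:6]=[O:9].c1ccc(Cc2cc[c:8]([N:4]=[C:2]=[O:7])cn2)cc1`. As drawn, from left to right, this step is a loss of carbon dioxide from a dioxazolone to an isocyanate (the Lossen type).

What else does the pyridine ring carry? Its ring nitrogen is meta to C8, and a benzyl group stands para to C8, on the carbon next to that nitrogen. The two ring positions beside C8 carry hydrogen. Neither the ring nitrogen nor the benzyl group is bonded to an atom with a labelled bond change.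

How is the other ring built? It has five members: C2, O7, C6, O9 and N4. C6 is the carbonyl carbon and bears three oxygens, O7 and O9 in the ring and the carbonyl oxygen outside it. N4 is bonded to O9 and, by a double bond, to C2. C2 also bears O7 and the pyridine ring.

Which bonds break, and which forms? Three bonds break: C8-C2, N4-O9 and C6-O7. One bond forms, C8-N4, so the pyridine ring ends up on N4.

What comes away from the five-membered ring? C6 leaves with O9 and the carbonyl oxygen, and O9-C6 rises to a double bond. This gives carbon dioxide, `O=C=O`.

What is new in the other product, `[O:7]=[C:2]=[N:4][c:8]1ccc(Cc2ccccc2)nc1`? N4 now bears the pyridine ring through C8 and keeps its double bond to C2, while C2-O7 rises to a double bond.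

Electronic energies in the gas phase, barriers from the reactant at its lowest located minimum; both levels on geometries from B3LYP-D3(BJ)/def2-SVP. Between B3LYP/def2-SVP and B3LYP-D3(BJ)/def2-SVP this step's barrier moves by -0.3 kcal/mol: from 42.5 kcal/mol to 42.2 kcal/mol. That move has a median of -0.3 kcal/mol in its class (213 steps computed alike) and runs from -0.6 kcal/mol to -0.2 kcal/mol in eight of ten: this step lies inside that span. The class's median move, -0.3 kcal/mol, is small: what counts on a next step of this class computed alike is the allowance: the barrier at B3LYP/def2-SVP with the median added came within 0.3 kcal/mol of the barrier at B3LYP-D3(BJ)/def2-SVP in eight of ten or more of these steps. For this step too the sum came within the allowance: 42.2 kcal/mol, 0.0 kcal/mol from its barrier at B3LYP-D3(BJ)/def2-SVP; taken as it is, the barrier at B3LYP/def2-SVP misses that at B3LYP-D3(BJ)/def2-SVP by 0.3 kcal/mol; this step is itself among the 213 steps counted.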